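`C[CH2:5]O.[H]/[N:7]=[CH:6]/[N:3]=[C:8]=C`

Let us draw the ring in which the bonds change: C5, H5, N7, C6, N3, C8, six atoms at the saddle point. On one side of the board stands `C[CH2:5]O`, on the other `[H]/[N:7]=[CH:6]/[N:3]=[C:8]=C`. C5 is the carbon of the alcohol that carries the hydroxyl group, and it gives up H5. N7 is the terminal imine nitrogen of the second molecule, and C8 is the central carbon of its cumulated end.

Now we read off what has to happen to reach `C=[C:8](/[N:3]=[CH:6]\[NH2:7])[CH:5](C)O`. C5-C8 forms. N7-H5 forms. C5-H5 breaks. Along the chain between the two ends, N7-C6 drops to a single bond, C6-N3 rises to a double bond, and C8-N3 drops to a single bond. Two molecules go in, one comes out, and the outer methylene group on C8 stays as drawn.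

The saddle point and the minima on both sides were optimised at B3LYP-D3(BJ)/def2-SVP; every other level is a single point on those geometries. What we want to know is this: how high is the barrier, and by how much does the number differ when the level is changed? A word on conventions before any energy goes on the board: unless something else is named, an energy here is an electronic energy at B3LYP-D3(BJ)/def2-SVP in the gas phase, and a barrier is counted from the separated molecules.

We take the shifts before the barriers themselves. For this saddle point, set against B3LYP-D3(BJ)/def2-SVP, M06-2X/def2-TZVP//B3LYP-D3(BJ)/def2-SVP raises the barrier, counted from the separated molecules, by 6.6 kcal/mol, both in electronic energy in the gas phase. Next in line, set against B3LYP-D3(BJ)/def2-SVP, ωB97M-V/def2-TZVP//B3LYP-D3(BJ)/def2-SVP raises the barrier, counted from the separated molecules, by 7.2 kcal/mol, both in electronic energy in the gas phase.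

Now the barriers, in the same order of levels. The calculation finds a 33.5 kcal/mol barrier in electronic energy above the separated molecules at B3LYP-D3(BJ)/def2-SVP in the gas phase. Beside it we write a 40.1 kcal/mol barrier in electronic energy above the separated molecules at M06-2X/def2-TZVP//B3LYP-D3(BJ)/def2-SVP in the gas phase. The third entry is a 40.7 kcal/mol barrier in electronic energy above the separated molecules at ωB97M-V/def2-TZVP//B3LYP-D3(BJ)/def2-SVP in the gas phase.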